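I start from the drawing: `C[CH:5]=[N+:8]=[N-:6].C[C:9](C=O)=[CH2:2]>>C[C@H:5]1[N:8]=[N:6][C@@:9](C)(C=O)[CH2:2]1`. C5 carries a methyl group and one hydrogen, and it is bonded to N8. N6 is the terminal nitrogen. C9 carries a methyl group and the aldehyde group. C2 is a bare methylene end. As drawn, from left to right, this step is a 1,3-dipolar cycloaddition of a diazo compound to an alkene.

I commit to the bonds now. Two bonds form: C5-C2 and N6-C9. C2-C9 drops to a single bond, and C5-N8 drops to a single bond too. The new ring has five atoms: C5, N8, N6, C9 and C2. C9 ends up quaternary, bonded to N6, C2, the methyl group and the aldehyde group.

What would one expect from these structures? The forecaster reasoned that C5 would act as the nucleophilic end of the dipole. It expected C5 to attack C2 as the electron-poor end of the alkene. The forecaster thought that the methyl group on C5 should raise the dipole's filled orbital. It thought that the aldehyde group should lower the alkene's empty orbital. Two costs were expected to push the barrier up. The approach of N6 to C9 should be hampered by the methyl group and the aldehyde group. The loss of conjugation between the aldehyde group and the alkene should cost some energy as well. From all that the forecaster guessed a value for the barrier. The forecaster reasoned that trading two pi bonds for two sigma bonds should make the step strongly downhill. It expected the quaternary centre and the broken conjugation to temper that gain.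

Now I want numbers. Unless something else is named, barriers are counted from the separated molecules and given in electronic energy, in the gas phase, at ωB97M-V/def2-TZVP//B3LYP-D3(BJ)/def2-SVP. The calculation gives a barrier of 8.8 kcal/mol at ωB97M-V/def2-TZVP//B3LYP-D3(BJ)/def2-SVP in the gas phase, in electronic energy, above the separated molecules. The blind forecast of 13.0 kcal/mol for the barrier in electronic energy above the separated molecules at ωB97M-V/def2-TZVP//B3LYP-D3(BJ)/def2-SVP in the gas phase came out 4.2 kcal/mol too high.

That is the bare electronic figure, and I move on from it one kind of energy at a time. With zero-point energy I reach a barrier of 10.5 kcal/mol at ωB97M-V/def2-TZVP//B3LYP-D3(BJ)/def2-SVP in the gas phase, in electronic energy with zero-point energy, above the separated molecules. In enthalpy I write down a barrier of 9.7 kcal/mol at ωB97M-V/def2-TZVP//B3LYP-D3(BJ)/def2-SVP in the gas phase, in enthalpy, above the separated molecules. Free energy is the next kind. Going from electronic energy to free energy (harmonic, 1 atm) at B3LYP-D3(BJ)/def2-SVP in the gas phase raises the barrier, counted from the separated molecules, by 14.7 kcal/mol. The harmonic value stands at a barrier of 23.5 kcal/mol at ωB97M-V/def2-TZVP//B3LYP-D3(BJ)/def2-SVP in the gas phase, in free energy (harmonic, 1 atm), above the separated molecules. Treating the low modes after Grimme, I land on a barrier of 23.6 kcal/mol at ωB97M-V/def2-TZVP//B3LYP-D3(BJ)/def2-SVP in the gas phase, in free energy (low modes after Grimme, 1 atm), above the separated molecules.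

The last choice is the standard state. The molar standard state refers every species to a fixed concentration instead of a fixed pressure. With harmonic modes I get a barrier of 21.6 kcal/mol at ωB97M-V/def2-TZVP//B3LYP-D3(BJ)/def2-SVP in the gas phase, in free energy (harmonic, 1 M), above the separated molecules. With the Grimme low modes I get a barrier of 21.7 kcal/mol at ωB97M-V/def2-TZVP//B3LYP-D3(BJ)/def2-SVP in the gas phase, in free energy (low modes after Grimme, 1 M), above the separated molecules.

Where does the step lead? The path ends with a reaction energy of -26.9 kcal/mol at B3LYP-D3(BJ)/def2-SVP in the gas phase, in electronic energy, between the minima at the two ends of the path. The calculation also yields a reaction energy of -35.7 kcal/mol at ωB97M-V/def2-TZVP//B3LYP-D3(BJ)/def2-SVP in the gas phase, in electronic energy, between the minima at the two ends of the path. The separate molecules give a reaction energy of -38.0 kcal/mol at ωB97M-V/def2-TZVP//B3LYP-D3(BJ)/def2-SVP in the gas phase, in electronic energy, between the separate, relaxed molecules of the two sides. The blind forecast of -38.0 kcal/mol for the reaction energy in electronic energy between the separate, relaxed molecules of the two sides at ωB97M-V/def2-TZVP//B3LYP-D3(BJ)/def2-SVP in the gas phase came out exactly right, which counts as a hit.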